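The diene `[CH2:1]=[CH:5][C:8](=[CH2:4])CC` carries an ethyl group on C8, one of its two inner carbons. C5, the other inner carbon, bears only hydrogen, and both ends, C1 and C4, are methylene carbons. In the partner `[CH2:9]=[CH:6][N+](=O)[O-]` the nitro group stands on C6, while C9 is an unsubstituted methylene end.

Which bonds must change to give `CC[C:8]1=[CH:5][CH2:1][C@@H:6]([N+](=O)[O-])[CH2:9][CH2:4]1`? Two new bonds form, C1-C6 and C4-C9. C1-C5, C8-C4 and C6-C9 each drop to a single bond, and C5-C8 rises to a double bond. The nitro-bearing C6 thus joins C1, the diene end remote from the ethyl group, and the product is a six-membered ring with one double bond.

What does the saddle point look like? There the reacting atoms form a ring of six atoms, and the approach is endo. This structure and the minima on both sides were optimised at B3LYP-D3(BJ)/def2-SVP in the gas phase; every other level named below is an energy evaluation on those structures.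

How high is the barrier, and what number does each level attach to it? A convention comes ahead of any energy: barriers are counted from the separated molecules; unless something else is named they are given in electronic energy, in the gas phase, at B3LYP-D3(BJ)/def2-SVP. For the geometry's own level the calculation finds a barrier in electronic energy above the separated molecules at B3LYP-D3(BJ)/def2-SVP in the gas phase that comes to 6.2 kcal/mol.

What remains when the dispersion term is left out? The result is a barrier in electronic energy above the separated molecules at B3LYP/def2-SVP//B3LYP-D3(BJ)/def2-SVP in the gas phase that comes to 16.0 kcal/mol. On the role of that term, at B3LYP-D3(BJ)/def2-SVP, in electronic energy, the D3(BJ) dispersion term lowers the barrier, counted from the separated molecules, by 9.7 kcal/mol.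

What do the two remaining levels give? One of them yields a barrier in electronic energy above the separated molecules at PBE0-D3(BJ)/def2-SVP//B3LYP-D3(BJ)/def2-SVP in the gas phase that comes to 5.0 kcal/mol. The other returns a barrier in electronic energy above the separated molecules at ωB97M-V/def2-TZVP//B3LYP-D3(BJ)/def2-SVP in the gas phase that comes to 14.2 kcal/mol.

How does the energy of the whole reaction come out? The geometry's own level has a reaction energy of -52.1 kcal/mol in electronic energy between the separate, relaxed molecules of the two sides at B3LYP-D3(BJ)/def2-SVP in the gas phase. With the dispersion term left out there is a reaction energy of -44.8 kcal/mol in electronic energy between the separate, relaxed molecules of the two sides at B3LYP/def2-SVP//B3LYP-D3(BJ)/def2-SVP in the gas phase. Next stands a reaction energy of -62.3 kcal/mol in electronic energy between the separate, relaxed molecules of the two sides at PBE0-D3(BJ)/def2-SVP//B3LYP-D3(BJ)/def2-SVP in the gas phase. The list closes with a reaction energy of -51.5 kcal/mol in electronic energy between the separate, relaxed molecules of the two sides at ωB97M-V/def2-TZVP//B3LYP-D3(BJ)/def2-SVP in the gas phase.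

How do the barriers of these two levels stand against that of the geometry's own level? In the same order, going from B3LYP-D3(BJ)/def2-SVP to PBE0-D3(BJ)/def2-SVP//B3LYP-D3(BJ)/def2-SVP, in electronic energy in the gas phase, lowers the barrier, counted from the separated molecules, by 1.2 kcal/mol. Going from B3LYP-D3(BJ)/def2-SVP to ωB97M-V/def2-TZVP//B3LYP-D3(BJ)/def2-SVP, in electronic energy in the gas phase, raises the barrier, counted from the separated molecules, by 8.0 kcal/mol.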